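The bonds to be made in `FC(F)(F)OC[C:1]#[CH:5].Cl[B:6](Cl)[Cl:2]>>FC(F)(F)OC/[C:1](=[CH:5]/[Cl:2])[B:6](Cl)Cl` are C1-B6 and C5-Cl2, and the one to be broken is B6-Cl2. The step drawn here, read from left to right, is a haloboration of an alkyne, boron and the halogen adding to one side over four centres. The alkyne `[CH:5]#[C:1]COC(F)(F)F` is terminal: C5 carries one hydrogen atom, and C1 carries a methylene group whose carbon is bonded to an oxygen atom, which in turn bears a trifluoromethyl group. Its partner `Cl[B:6](Cl)[Cl:2]` is boron trichloride, in which B6 carries three chlorine atoms, Cl2 among them. The triple bond between the two carbon atoms is the site of addition, and C1-C5 drops to a double bond. In the product `FC(F)(F)OC/[C:1](=[CH:5]/[Cl:2])[B:6](Cl)Cl`, C5 bears Cl2 and its hydrogen atom, while C1 bears the methylene group and B6, now a boron atom with two chlorine atoms left. As drawn, Cl2 and B6 stand cis to each other across C1-C5. Counted from the separated molecules: electronic energies, gas phase, geometries from B3LYP-D3(BJ)/def2-SVP throughout. From M06-2X/def2-TZVP to ωB97M-V/def2-TZVP this step's barrier goes from 19.3 kcal/mol to 17.0 kcal/mol: by -2.3 kcal/mol. Eight of ten of the 53 steps of its class computed alike show a move between -3.1 kcal/mol and -1.9 kcal/mol, with a median of -2.4 kcal/mol: this step lies inside that span. The barrier at ωB97M-V/def2-TZVP of a next step computed alike is estimated by its barrier at M06-2X/def2-TZVP with the class's median added, give or take 0.7 kcal/mol: in the class itself that held for eight of ten or more of the steps. Left as it stands, this step's 19.3 kcal/mol at M06-2X/def2-TZVP lies 2.3 kcal/mol from its barrier at ωB97M-V/def2-TZVP; with the median added the sum reads 16.9 kcal/mol and misses by 0.1 kcal/mol: within the allowance. This step is one of the 53 steps counted.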